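I start with the drawing: `C/[N:7]=[N+:5](\C)[N-:6]C.CS[C:4]#[C:3]C>>CS[C:4]1=[C:3](C)[N:7](C)[N:5](C)[N:6]1C`. N5, N6 and N7 each carry one methyl group. N5 bears the formal positive charge and N6 the formal negative charge. N7 is double-bonded to N5. On the other molecule, C3 carries a methyl group and C4 carries a methylthio group, with the sulfur attached directly to C4. C3-C4 is drawn triple on the left and double on the right. Two bonds must form: N7-C3 and N6-C4. N7-N5 drops to a single bond. The new ring holds five atoms: N5, N6, C4, C3 and N7.

As drawn, from left to right, this step is a 1,3-dipolar cycloaddition of an azimine to an alkyne.

I have no number yet, only what someone might expect from these structures. The forecaster reasoned that the nitrogen chain was electron rich. The forecaster reasoned that the methyl groups on the end nitrogens would push electron density into it. The forecaster judged that the charge separation would cost little to give up. The dipole should then be soft and nucleophilic at both ends, and it should engage the alkyne with ease. The forecaster thought the methylthio group on C4 would polarize the triple bond. It reasoned that the sulfur could stabilize developing charge at C3, but it mistook the site: sulfur mainly stabilizes charge on the carbon that bears it, C4.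

The forecaster reasoned that two new carbon-nitrogen sigma bonds would replace two lost pi bonds. It thought lone pair repulsion among the three adjacent nitrogens would hold the energy release back. It thought the two nitrogen-nitrogen single bonds would be weak.

Now I want the height of the climb. What follows is electronic energy at ωB97M-V/def2-TZVP on geometries from B3LYP-D3(BJ)/def2-SVP in the gas phase wherever nothing else is named, with each barrier counted from the separated molecules. The calculation gives a 25.8 kcal/mol barrier in electronic energy above the separated molecules at ωB97M-V/def2-TZVP//B3LYP-D3(BJ)/def2-SVP in the gas phase. The blind forecast of 13.0 kcal/mol for the barrier in electronic energy above the separated molecules at ωB97M-V/def2-TZVP//B3LYP-D3(BJ)/def2-SVP in the gas phase was 12.8 kcal/mol too low.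

From where do I count? The two molecules also meet in a complex at the reactant end of the path. That minimum is a second starting point. From it I get a 19.8 kcal/mol barrier in electronic energy above the complex of the two partners at ωB97M-V/def2-TZVP//B3LYP-D3(BJ)/def2-SVP in the gas phase.

I turn to the level that made the geometries, and I compare the two zeros there. Counted from the complex of the two partners the barrier in electronic energy at B3LYP-D3(BJ)/def2-SVP in the gas phase is 3.8 kcal/mol lower than counted from the separated molecules. Keep basis-set superposition in mind: with a double-zeta basis, partners that sit close use each other's basis functions, so the complex and the saddle point both come out a few kcal/mol too low relative to the separated molecules.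

Now I keep every geometry fixed and change one thing, the level. On the geometries optimised at B3LYP-D3(BJ)/def2-SVP, the saddle point's and those of the minima on both sides, the barrier in electronic energy above the separated molecules in the gas phase comes to 21.2 kcal/mol at B3LYP-D3(BJ)/def2-SVP, 24.2 kcal/mol at M06-2X/6-311+G(d,p), 26.7 kcal/mol at ωB97X-D/6-311+G(d,p), 25.2 kcal/mol at ωB97X-D/def2-SVP and 25.8 kcal/mol at ωB97M-V/def2-TZVP. I take the shifts one at a time. Going from B3LYP-D3(BJ)/def2-SVP to M06-2X/6-311+G(d,p)//B3LYP-D3(BJ)/def2-SVP, in electronic energy in the gas phase, raises the barrier, counted from the separated molecules, by 3.0 kcal/mol. Next, going from B3LYP-D3(BJ)/def2-SVP to ωB97X-D/def2-SVP//B3LYP-D3(BJ)/def2-SVP, in electronic energy in the gas phase, raises the barrier, counted from the separated molecules, by 4.0 kcal/mol. Then, going from B3LYP-D3(BJ)/def2-SVP to ωB97X-D/6-311+G(d,p)//B3LYP-D3(BJ)/def2-SVP, in electronic energy in the gas phase, raises the barrier, counted from the separated molecules, by 5.5 kcal/mol.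

I add a continuum medium around the molecules, four settings in turn. Going from the gas phase to a conductor-like polarizable continuum model of toluene at B3LYP-D3(BJ)/def2-SVP, in electronic energy, moves the barrier, counted from the separated molecules, by 0.2 kcal/mol, which counts as about the same. Then, going from the gas phase to the SMD (solvation model based on density) continuum model of toluene at B3LYP-D3(BJ)/def2-SVP, in electronic energy, moves the barrier, counted from the separated molecules, by 0.1 kcal/mol, which counts as about the same. Next, going from the gas phase to a conductor-like polarizable continuum model of acetonitrile at B3LYP-D3(BJ)/def2-SVP, in electronic energy, moves the barrier, counted from the separated molecules, by 0.7 kcal/mol, which counts as about the same. And last, going from the gas phase to the SMD (solvation model based on density) continuum model of acetonitrile at B3LYP-D3(BJ)/def2-SVP, in electronic energy, lowers the barrier, counted from the separated molecules, by 1.2 kcal/mol.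

That leaves the place where the step leads. The step ends with a reaction energy of -47.5 kcal/mol in electronic energy between the minima at the two ends of the path at ωB97M-V/def2-TZVP//B3LYP-D3(BJ)/def2-SVP in the gas phase. The path also shows a reaction energy of -45.4 kcal/mol in electronic energy between the minima at the two ends of the path at B3LYP-D3(BJ)/def2-SVP in the gas phase. The calculation finds a reaction energy of -55.6 kcal/mol in electronic energy between the separate, relaxed molecules of the two sides at ωB97M-V/def2-TZVP//B3LYP-D3(BJ)/def2-SVP in the gas phase. The blind forecast of -42.0 kcal/mol for the reaction energy in electronic energy between the separate, relaxed molecules of the two sides at ωB97M-V/def2-TZVP//B3LYP-D3(BJ)/def2-SVP in the gas phase was 13.6 kcal/mol too high.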